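How high is the barrier of the step between the two molecules below, and what does that height depend on?

In `FC(F)(F)[C:2]#[N+:7][S-:9]` the trifluoromethyl group sits on C2, and N7, which carries the formal positive charge, stands between C2 and S9, which carries the formal negative charge. In `CN(c1ccccc1)[C:6]#[N:8]` C6 is triply bonded to N8 and also bears a nitrogen with a methyl group and a phenyl group. The drawn product is `CN(c1ccccc1)[c:6]1[s:9][n:7][c:2](C(F)(F)F)[n:8]1`, and it contains a five-membered ring. Two bonds form, C2-N8 and S9-C6. The step drawn here, read from left to right, is a 1,3-dipolar cycloaddition of a nitrile sulfide to a nitrile.

How high does the saddle point of this step stand, and how does its height depend on the kind of energy and on the zero of the count? Unless something else is named, an energy here is an electronic energy at ωB97M-V/def2-TZVP on geometries from B3LYP-D3(BJ)/def2-SVP in the gas phase, and a barrier is counted from the separated molecules. The calculation finds a 5.2 kcal/mol barrier in electronic energy above the separated molecules at ωB97M-V/def2-TZVP//B3LYP-D3(BJ)/def2-SVP in the gas phase.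

Zero-point energy is the vibrational energy that a molecule keeps even in its lowest quantum state. With this term in place, the saddle point has a 5.7 kcal/mol barrier in electronic energy with zero-point energy above the separated molecules at ωB97M-V/def2-TZVP//B3LYP-D3(BJ)/def2-SVP in the gas phase. The next kind of energy brings a 5.5 kcal/mol barrier in enthalpy above the separated molecules at ωB97M-V/def2-TZVP//B3LYP-D3(BJ)/def2-SVP in the gas phase.

How high is the saddle point in free energy? The harmonic treatment yields a 17.7 kcal/mol barrier in free energy (harmonic, 1 atm) above the separated molecules at ωB97M-V/def2-TZVP//B3LYP-D3(BJ)/def2-SVP in the gas phase. Treating the low modes after Grimme brings an 18.9 kcal/mol barrier in free energy (low modes after Grimme, 1 atm) above the separated molecules at ωB97M-V/def2-TZVP//B3LYP-D3(BJ)/def2-SVP in the gas phase.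

What does the standard state do to these two values? The harmonic treatment now comes to a 15.8 kcal/mol barrier in free energy (harmonic, 1 M) above the separated molecules at ωB97M-V/def2-TZVP//B3LYP-D3(BJ)/def2-SVP in the gas phase. The treatment after Grimme comes to a 17.0 kcal/mol barrier in free energy (low modes after Grimme, 1 M) above the separated molecules at ωB97M-V/def2-TZVP//B3LYP-D3(BJ)/def2-SVP in the gas phase.

From where is the barrier counted? Two zeros are open to it: the separated molecules and the complex that the two partners form. How far apart do they lie? Counted from the complex of the two partners the barrier in electronic energy at B3LYP-D3(BJ)/def2-SVP in the gas phase is 8.5 kcal/mol higher than counted from the separated molecules. The depth of the complex is no sharp number here: in a double-zeta basis close partners borrow each other's basis functions, and that lowers both the complex and the transition state by a few kcal/mol against the separated molecules.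

What does the barrier come to when the count starts at the complex? The calculation has a 12.4 kcal/mol barrier in electronic energy above the complex of the two partners at ωB97M-V/def2-TZVP//B3LYP-D3(BJ)/def2-SVP in the gas phase. The zero-point term brings a 12.3 kcal/mol barrier in electronic energy with zero-point energy above the complex of the two partners at ωB97M-V/def2-TZVP//B3LYP-D3(BJ)/def2-SVP in the gas phase. From the same complex, the next kind of energy brings an 11.5 kcal/mol barrier in enthalpy above the complex of the two partners at ωB97M-V/def2-TZVP//B3LYP-D3(BJ)/def2-SVP in the gas phase. The harmonic treatment gives a 14.9 kcal/mol barrier in free energy (harmonic, 1 atm) above the complex of the two partners at ωB97M-V/def2-TZVP//B3LYP-D3(BJ)/def2-SVP in the gas phase. The low modes after Grimme give a 13.7 kcal/mol barrier in free energy (low modes after Grimme, 1 atm) above the complex of the two partners at ωB97M-V/def2-TZVP//B3LYP-D3(BJ)/def2-SVP in the gas phase. Changing the standard state brings a 14.9 kcal/mol barrier in free energy (harmonic, 1 M) above the complex of the two partners at ωB97M-V/def2-TZVP//B3LYP-D3(BJ)/def2-SVP in the gas phase. For the treatment after Grimme, the same change brings a 13.7 kcal/mol barrier in free energy (low modes after Grimme, 1 M) above the complex of the two partners at ωB97M-V/def2-TZVP//B3LYP-D3(BJ)/def2-SVP in the gas phase.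

Where does the step lead? The step has a reaction energy in electronic energy between the minima at the two ends of the path at ωB97M-V/def2-TZVP//B3LYP-D3(BJ)/def2-SVP in the gas phase that comes to -66.9 kcal/mol. The path also has a reaction energy in electronic energy between the minima at the two ends of the path at B3LYP-D3(BJ)/def2-SVP in the gas phase that comes to -58.6 kcal/mol.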